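`CC(C)Oc1ccc(-[n:5]2[n:7][n:4][c:3](C)[n:6]2)cc1`

A: Start with the groups. N5 carries the aryl ring, which has an isopropoxy group para to the point of attachment. C3 carries a methyl group. N6 is bonded to both N5 and C3, while N4 and N7 form the stretch of the ring that joins C3 to N5 on the other side.

B: Draw the whole step.

A: `CC(C)Oc1ccc(-[n:5]2[n:7][n:4][c:3](C)[n:6]2)cc1>>CC(C)Oc1ccc([N-:5][N+:6]#[C:3]C)cc1.[N:4]#[N:7]` The starting ring has five atoms, four nitrogens and one carbon.

B: What do we call it?

A: As drawn, from left to right, this step is a loss of dinitrogen from a 2,5-disubstituted tetrazole to a nitrile imine.

B: Which bonds change?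

A: Two bonds break, C3-N4 and N5-N7. N4 and N7 leave as dinitrogen, joined by a triple bond. In the other product C3 and N6 are joined by a triple bond, N6 has a formal positive charge and N5 a formal negative charge. The aryl ring stays on N5, the methyl group on C3.

B: Then the open questions. How high is the saddle point between the two ends? When someone quotes the barrier, which number is meant, and how far does it move with the kind of energy, the method and the surrounding medium? And where does the path end, relative to its start?

A: A convention comes in here: barriers are counted from the minimum at the reactant end of the path; unless something else is named they are given in electronic energy, in the gas phase, at ωB97M-V/def2-TZVP//B3LYP-D3(BJ)/def2-SVP. The saddle point of this step stands at a 48.0 kcal/mol barrier in electronic energy above the minimum at the reactant end of the path at ωB97M-V/def2-TZVP//B3LYP-D3(BJ)/def2-SVP in the gas phase.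

B: That is the bare electronic energy. What comes next, kind by kind?

A: Zero-point energy is the vibrational energy that a molecule keeps even in its lowest vibrational state. With it the saddle point stands at a 44.4 kcal/mol barrier in electronic energy with zero-point energy above the minimum at the reactant end of the path at ωB97M-V/def2-TZVP//B3LYP-D3(BJ)/def2-SVP in the gas phase.

B: Enthalpy?

A: The step shows a 45.0 kcal/mol barrier in enthalpy above the minimum at the reactant end of the path at ωB97M-V/def2-TZVP//B3LYP-D3(BJ)/def2-SVP in the gas phase.

B: And free energy?

A: The harmonic treatment gives a 43.7 kcal/mol barrier in free energy (harmonic, 1 atm) above the minimum at the reactant end of the path at ωB97M-V/def2-TZVP//B3LYP-D3(BJ)/def2-SVP in the gas phase.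

B: What about the low modes?

A: Treated after Grimme, they give a 43.8 kcal/mol barrier in free energy (low modes after Grimme, 1 atm) above the minimum at the reactant end of the path at ωB97M-V/def2-TZVP//B3LYP-D3(BJ)/def2-SVP in the gas phase.

B: And the standard state?

A: On the other standard state, the harmonic treatment gives a 43.7 kcal/mol barrier in free energy (harmonic, 1 M) above the minimum at the reactant end of the path at ωB97M-V/def2-TZVP//B3LYP-D3(BJ)/def2-SVP in the gas phase. The treatment after Grimme gives a 43.8 kcal/mol barrier in free energy (low modes after Grimme, 1 M) above the minimum at the reactant end of the path at ωB97M-V/def2-TZVP//B3LYP-D3(BJ)/def2-SVP in the gas phase.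

B: Now keep the geometries and change the method. What does each level give?

A: On the geometries optimised at B3LYP-D3(BJ)/def2-SVP, the saddle point's and those of the minima on both sides, the barrier in electronic energy above the minimum at the reactant end of the path in the gas phase comes to 40.1 kcal/mol at B3LYP-D3(BJ)/def2-SVP, 46.5 kcal/mol at PBE0-D3(BJ)/def2-TZVP, 47.5 kcal/mol at ωB97X-D/6-311+G(d,p), 48.1 kcal/mol at ωB97X-D/def2-TZVP and 48.0 kcal/mol at ωB97M-V/def2-TZVP.

B: And each one against the level that produced the geometries?

A: Taking them in turn, going from B3LYP-D3(BJ)/def2-SVP to PBE0-D3(BJ)/def2-TZVP//B3LYP-D3(BJ)/def2-SVP, in electronic energy in the gas phase, raises the barrier, counted from the minimum at the reactant end of the path, by 6.4 kcal/mol. Next, going from B3LYP-D3(BJ)/def2-SVP to ωB97X-D/6-311+G(d,p)//B3LYP-D3(BJ)/def2-SVP, in electronic energy in the gas phase, raises the barrier, counted from the minimum at the reactant end of the path, by 7.4 kcal/mol. Then, going from B3LYP-D3(BJ)/def2-SVP to ωB97X-D/def2-TZVP//B3LYP-D3(BJ)/def2-SVP, in electronic energy in the gas phase, raises the barrier, counted from the minimum at the reactant end of the path, by 8.0 kcal/mol.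

B: Solvent comes last. What do the continuum models do to the barrier?

A: Two models of the first solvent come here. Going from the gas phase to a conductor-like polarizable continuum model of acetonitrile at B3LYP-D3(BJ)/def2-SVP, in electronic energy, raises the barrier, counted from the minimum at the reactant end of the path, by 1.1 kcal/mol. Going from the gas phase to the SMD (solvation model based on density) continuum model of acetonitrile at B3LYP-D3(BJ)/def2-SVP, in electronic energy, raises the barrier, counted from the minimum at the reactant end of the path, by 1.8 kcal/mol.

B: And the second solvent?

A: Going from the gas phase to a conductor-like polarizable continuum model of toluene at B3LYP-D3(BJ)/def2-SVP, in electronic energy, moves the barrier, counted from the minimum at the reactant end of the path, by 0.7 kcal/mol, which counts as about the same. Going from the gas phase to the SMD (solvation model based on density) continuum model of toluene at B3LYP-D3(BJ)/def2-SVP, in electronic energy, raises the barrier, counted from the minimum at the reactant end of the path, by 1.5 kcal/mol.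

B: Where does the step lead?

A: The path has a reaction energy of 20.5 kcal/mol in electronic energy between the minima at the two ends of the path at B3LYP-D3(BJ)/def2-SVP in the gas phase. It also shows a reaction energy of 22.5 kcal/mol in electronic energy between the minima at the two ends of the path at ωB97M-V/def2-TZVP//B3LYP-D3(BJ)/def2-SVP in the gas phase.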